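Groups at the reacting atoms first, read straight off `C[C@H:5]1[CH:3]=[C:9](c2ccc(Br)cc2)[CH2:8][C:2]1=[O:7]`. The carbonyl carbon C2 carries O7 and has two ring neighbours, C5 and C8. C5 bears a methyl group and one hydrogen, and it is the stereocentre of the molecule, drawn with a defined configuration. C8 is a plain methylene with two hydrogens. C3 carries one hydrogen. C9 carries the para-bromophenyl group, with the bromine on the phenyl ring opposite the point of attachment. The ketone is a five-membered ring, running C2, C5, C3, C9, C8 and back to C2, and its one carbon-carbon double bond lies between C3 and C9. Note for later: of the two carbons flanking the carbonyl, C5 has the methyl group and C8 has no substituent, and the bromophenyl group stands on C9, right next to C8.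

The whole step as drawn: `C[C@H:5]1[CH:3]=[C:9](c2ccc(Br)cc2)[CH2:8][C:2]1=[O:7]>>C/[CH:5]=[CH:3]\[C:9](c1ccc(Br)cc1)=[CH2:8].[C-:2]#[O+:7]`.

As drawn, from left to right, this step is a cheletropic loss of carbon monoxide from a cyclic ketone to a diene.

Bond by bond: C5-C2 breaks and C8-C2 breaks. Those are the two bonds that go, and no bond forms. C2 leaves with O7 as carbon monoxide, `[C-:2]#[O+:7]`, and the C2-O7 link, a double bond in the ketone, is drawn as a triple bond there. What remains is the open chain `[CH2:8]=[C:9](/[CH:3]=[CH:5]\C)c1ccc(Br)cc1`, with C5, C3, C9 and C8 in a row. C5-C3 rises to a double bond, C9-C8 rises to a double bond, and C3-C9 drops to a single bond. In the diene, C5 is an alkene carbon with its methyl group and one hydrogen, and the C5-C3 double bond is drawn with the methyl group and C9 cis. C8 is the methylene end of the chain, and C9 still carries the bromophenyl group. C2 ends up bonded to O7 alone, and every ring carbon but C2 stays in the diene.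

At B3LYP-D3(BJ)/def2-SVP in the gas phase: electronic energies, counted from the minimum at the reactant end of the path; a bond's progress is the share made of its change in Wiberg bond order between the path's two ends.

The step has a barrier of 57.9 kcal/mol and a reaction energy of +29.9 kcal/mol.

The saddle point has C5-C2 at 2.13 Å (bond order 0.38) and C8-C2 at 2.16 Å (bond order 0.39).

On the mean the two breaking bonds have come 60% of their way at the saddle point; the 333 steps of its class computed alike show a median of 58%, eight of ten between 56% and 60%: this step lies at the upper edge of that span, within a point of its end.

These steps split at their median reaction energy, +28.4 kcal/mol: the less uphill half has its saddle points at a median of 57%, the other half at 58%: within a point of each other: in this class the two halves do not part; this step is of the more uphill half.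

Beside two other classes computed alike, from the most downhill on, each with its median reaction energy and the median of how far the bonds have come at its saddle points: a 1,3-dipolar cycloaddition of an azomethine imine to an alkyne, 57 steps: -58.7 kcal/mol, 24%; a [3,3]-sigmatropic rearrangement of an allylic imidate to an amide (the Overman type), 90 steps: -19.1 kcal/mol, 45%; this step's class, 333 steps: +28.4 kcal/mol, 58%.

On a next step of this step's class allow for 2 points to either side of the class's median: eight of ten or more of its steps lie within that. For steps of this kind the more reliable ωB97M-V/def2-TZVP puts the reaction energy about 4 kcal/mol lower than B3LYP-D3(BJ)/def2-SVP does, which would make it about +26 kcal/mol for this step. At ωB97M-V/def2-TZVP the median reaction energy for this step's class would be about +24 kcal/mol in place of +28.4 kcal/mol.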